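`COC(=O)[C:5]1=[CH:8][CH:4]=[CH:1][CH2:9][S:3](=O)(=O)[CH2:6]1`

Note to self, starting from the drawing: S3 carries two oxygens and sits in the ring between two methylene carbons, C9 and C6. C6 is bonded to C5, which bears the methyl ester group, and C9 is bonded to C1, a ring carbon with one hydrogen. The step as drawn: `COC(=O)[C:5]1=[CH:8][CH:4]=[CH:1][CH2:9][S:3](=O)(=O)[CH2:6]1>>COC(=O)[C:5](/[CH:8]=[CH:4]\[CH:1]=[CH2:9])=[CH2:6].O=[S:3]=O`. The step drawn here, read from left to right, is a cheletropic loss of sulfur dioxide from a 2,7-dihydrothiepine 1,1-dioxide to a hexa-1,3,5-triene whose middle double bond is cis along the chain. The reactant `COC(=O)[C:5]1=[CH:8][CH:4]=[CH:1][CH2:9][S:3](=O)(=O)[CH2:6]1` is a seven-membered ring of six carbons and S3, with double bonds between C5 and C8 and between C4 and C1. C9-S3 breaks and C6-S3 breaks, which opens the ring and releases S3 with its two oxygens as `O=S=O`. In the carbon chain, C9-C1 rises to a double bond, C4-C8 rises to a double bond and C5-C6 rises to a double bond, while C1-C4 drops to a single bond and C8-C5 drops to a single bond. In the triene `[CH2:9]=[CH:1]/[CH:4]=[CH:8]\[C:5](=[CH2:6])C(=O)OC`, C6 and C9 are the two methylene ends, each now bonded to carbon alone apart from its hydrogens. The geometries come from B3LYP-D3(BJ)/def2-SVP; the barriers, electronic energies in the gas phase, count from the reactant at its lowest located minimum. This step's barrier is 19.8 kcal/mol at B3LYP/def2-SVP and 21.0 kcal/mol at B3LYP-D3(BJ)/def2-SVP: it moves by +1.2 kcal/mol. For that change the class's median is +1.6 kcal/mol over 109 steps computed alike; eight of ten lie between +0.8 kcal/mol and +1.8 kcal/mol; this step lies inside that span. For a next step of this class computed alike, add the class's median to its barrier at B3LYP/def2-SVP and allow 0.8 kcal/mol either way for the barrier at B3LYP-D3(BJ)/def2-SVP: in the class itself that held for eight of ten or more of the steps. With nothing added this step's barrier at B3LYP/def2-SVP lies 1.2 kcal/mol from the one at B3LYP-D3(BJ)/def2-SVP; the class's median brings it to 21.4 kcal/mol, which is 0.4 kcal/mol off: within the allowance. This step is one of the 109 steps counted. With the geometries unchanged, a better level, ωB97M-V/def2-TZVP, gives this step a barrier of 37.7 kcal/mol.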